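In `CO[C@H:4]1[CH2:2][CH:3]=[N:7]1>>CO/[CH:4]=[N:7]\[CH:3]=[CH2:2]`, a methoxy group sits on C4, and one hydrogen completes that carbon, which is drawn as a stereocentre. The other two neighbours of C4 are the ring nitrogen N7 and the methylene carbon C2. C2 bears two hydrogens and no other group. C3 bears one hydrogen and is drawn doubly bonded to N7. N7 carries no substituent beyond its two ring neighbours, C3 and C4. The ring of the reactant holds four atoms, three carbons and one nitrogen, and the methoxy group is its sole substituent.

The step drawn here, read from left to right, is a four-electron ring opening of a 1-azetine.

Which bond is lost? C2-C4 breaks. This is the bond between the methylene carbon and the carbon that bears the methoxy group, and it lies on the side of the ring opposite C3-N7. The drawn structures show no new connection between atoms. The three remaining ring links stay in place as a chain that runs from C2 through C3 and N7 to C4.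

What becomes of those three links? C2-C3 rises to a double bond. N7-C4 rises to a double bond. C3-N7 drops to a single bond. The double bond of the reactant thus gives way to two double bonds in the product, one at each end of the chain, with N7 between C3 and C4.

Does any group change its place? The methoxy group stays on C4 from one end of the step to the other. Each carbon of the chain keeps its hydrogens: two on C2, one on C3, one on C4.

What is the product, then? It is the open chain `[CH2:2]=[CH:3]/[N:7]=[CH:4]\OC`. C2 is now a terminal methylene carbon, doubly bonded to C3. C3 is singly bonded to N7, and N7 is doubly bonded to C4. C4 now has three neighbours, the oxygen of the methoxy group, N7 and its hydrogen, so the stereocentre of the reactant is gone. The new double bond between N7 and C4 is drawn with a defined geometry.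

How far a bond has come means the share that it has made of its change in Wiberg bond order between the path's two ends; energies are electronic, at B3LYP-D3(BJ)/def2-SVP, in the gas phase, counted from the minimum at the reactant end of the path. This step's barrier is 33.1 kcal/mol and its reaction energy -14.1 kcal/mol. The saddle point in numbers: C2-C4 2.16 Å (bond order 0.50).

49%: so far the breaking bond has come at the saddle point; over 284 steps of the class, computed alike, the median is 46%, and the middle eight tenths run from 44% to 50%: this step lies at the upper edge of that span, within a point of its end. Cut in two at their median reaction energy, -6.2 kcal/mol, these steps part so: the more downhill half has its saddle points at a median of 45%, the other half at 47%: in this class the bonds have come less far at the saddle points of the more downhill steps; this step is of the more downhill half. Its class beside two others computed alike, in the order of their median reaction energies; each gives that median and the median of how far the bonds have come at the saddle points: 166 steps of the kind an intramolecular Diels-Alder reaction: -36.3 kcal/mol, 35%; 68 steps of the kind a [2+2] cycloaddition of two ketenes to a cyclobutane-1,3-dione: -27.8 kcal/mol, 39%; this step's own class, 284 steps: -6.2 kcal/mol, 46%. Within 4 points of the median of this step's class: there lie eight of ten or more of its steps, and so much a next step of the class has to allow for; less far the more downhill that next step is.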